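`C[C:2]#[N+:1][CH-:4]/[C:5](C)=[C:9](/C1CC1)[CH3:6]`

Two bonds are in play today, H6-C2 and H6-C6, and you can read them off the reaction as drawn: `C[C:2]#[N+:1][CH-:4]/[C:5](C)=[C:9](/C1CC1)[CH3:6]>>C/[CH:2]=[N:1]/[CH:4]=[C:5](/C)[C:9](C1CC1)=[CH2:6]`. H6-C2 forms and H6-C6 breaks. Now look at what surrounds them. C2 carries a methyl group, N1 bears the positive charge and C4 the negative one. C9 holds a cyclopropyl ring and C6, the methyl carbon that gives up H6. In the same step C6-C9 rises to a double bond, C5-C4 rises to a double bond, N1-C2 drops to a double bond and C9-C5 drops to a single bond. As drawn, from left to right, this step is a [1,6] shift of hydrogen from a methyl group, cis to the dipole on the far carbon of the vinyl group, to the nitrile carbon of a C-vinyl nitrile ylide, giving a 2-azatriene.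

How high is the barrier, and what becomes of that number when you change what you count? Before any number, the level is ωB97M-V/def2-TZVP//B3LYP-D3(BJ)/def2-SVP in the gas phase, the energies are given in electronic energy and a barrier is counted from the reactant at its lowest located minimum, unless something else is named. For the step, the calculation gives a barrier that comes to 14.5 kcal/mol above the reactant at its lowest located minimum, in electronic energy at ωB97M-V/def2-TZVP//B3LYP-D3(BJ)/def2-SVP in the gas phase.

Is that the barrier? It is one barrier of several, so let us walk along the kinds of energy. Bring in the vibrations and you meet a barrier that comes to 12.6 kcal/mol above the reactant at its lowest located minimum, in electronic energy with zero-point energy at ωB97M-V/def2-TZVP//B3LYP-D3(BJ)/def2-SVP in the gas phase. The next stop is a barrier that comes to 11.5 kcal/mol above the reactant at its lowest located minimum, in enthalpy at ωB97M-V/def2-TZVP//B3LYP-D3(BJ)/def2-SVP in the gas phase. Then comes a barrier that comes to 14.3 kcal/mol above the reactant at its lowest located minimum, in free energy (harmonic, 1 atm) at ωB97M-V/def2-TZVP//B3LYP-D3(BJ)/def2-SVP in the gas phase. Give the low modes their own treatment and you have a barrier that comes to 13.8 kcal/mol above the reactant at its lowest located minimum, in free energy (low modes after Grimme, 1 atm) at ωB97M-V/def2-TZVP//B3LYP-D3(BJ)/def2-SVP in the gas phase. What is a standard state? The standard state of a dissolved species is the fixed concentration at which its free energy is quoted. Change to that footing and you find a barrier that comes to 14.3 kcal/mol above the reactant at its lowest located minimum, in free energy (harmonic, 1 M) at ωB97M-V/def2-TZVP//B3LYP-D3(BJ)/def2-SVP in the gas phase. Treat the low modes as before and you find a barrier that comes to 13.8 kcal/mol above the reactant at its lowest located minimum, in free energy (low modes after Grimme, 1 M) at ωB97M-V/def2-TZVP//B3LYP-D3(BJ)/def2-SVP in the gas phase.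

Now keep the same saddle point and the same minima, and change the method. The barrier in electronic energy above the reactant at its lowest located minimum in the gas phase, always with the saddle point and the minima on both sides as optimised at B3LYP-D3(BJ)/def2-SVP, comes to 11.5 kcal/mol at B3LYP-D3(BJ)/def2-SVP, 13.8 kcal/mol at M06-2X/6-31G(d), 15.3 kcal/mol at M06-2X/def2-TZVP, 12.3 kcal/mol at ωB97X-D/def2-SVP and 14.5 kcal/mol at ωB97M-V/def2-TZVP. Take each against the method of the geometry. Here, in electronic energy in the gas phase, the change from B3LYP-D3(BJ)/def2-SVP to M06-2X/6-31G(d)//B3LYP-D3(BJ)/def2-SVP raises the barrier, counted from the reactant at its lowest located minimum, by 2.3 kcal/mol. Next, in electronic energy in the gas phase, the change from B3LYP-D3(BJ)/def2-SVP to M06-2X/def2-TZVP//B3LYP-D3(BJ)/def2-SVP raises the barrier, counted from the reactant at its lowest located minimum, by 3.8 kcal/mol. And then, in electronic energy in the gas phase, the change from B3LYP-D3(BJ)/def2-SVP to ωB97X-D/def2-SVP//B3LYP-D3(BJ)/def2-SVP moves the barrier, counted from the reactant at its lowest located minimum, by 0.8 kcal/mol: the two values count as about the same.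

What happens when you surround the molecule with a continuum? Take the polar solvent. At B3LYP-D3(BJ)/def2-SVP, in electronic energy, a conductor-like polarizable continuum model of acetonitrile in place of the gas phase moves the barrier, counted from the reactant at its lowest located minimum, by 0.6 kcal/mol: the two values count as about the same. Beside it, at B3LYP-D3(BJ)/def2-SVP, in electronic energy, the SMD (solvation model based on density) continuum model of acetonitrile in place of the gas phase raises the barrier, counted from the reactant at its lowest located minimum, by 1.2 kcal/mol. Then take the other solvent. At B3LYP-D3(BJ)/def2-SVP, in electronic energy, a conductor-like polarizable continuum model of toluene in place of the gas phase moves the barrier, counted from the reactant at its lowest located minimum, by 0.3 kcal/mol: the two values count as about the same. Beside that, at B3LYP-D3(BJ)/def2-SVP, in electronic energy, the SMD (solvation model based on density) continuum model of toluene in place of the gas phase moves the barrier, counted from the reactant at its lowest located minimum, by 1.0 kcal/mol: the two values count as about the same.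

Where does the step lead? The step has a reaction energy that comes to -20.1 kcal/mol between the minima at the two ends of the path, in electronic energy at B3LYP-D3(BJ)/def2-SVP in the gas phase. It also has a reaction energy that comes to -26.1 kcal/mol between the minima at the two ends of the path, in electronic energy at ωB97M-V/def2-TZVP//B3LYP-D3(BJ)/def2-SVP in the gas phase.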